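Start with the groups on the reacting atoms of this reaction: `CO[B:5](OC)[CH2:7]/[CH:4]=[CH:1]/c1cccc(C#N)c1>>CO[B:5](OC)[C@@H:1](c1cccc(C#N)c1)[CH:4]=[CH2:7]`. The step drawn here, read from left to right, is a 1,3-borotropic shift of an allylboron compound.

What sits where in the reactant? You find boron, B5, carrying two methoxy groups and one carbon, the methylene carbon C7. C7 is joined to C4, and C4 is joined to C1 by a double bond. That double bond is drawn trans, with C7 on one end and the aryl ring on the other, on opposite sides. C4 bears one hydrogen. C1 bears one hydrogen and a phenyl ring, and that ring has a cyano group meta to the point where C1 is attached. So you can read a chain of three carbons, C7, C4 and C1, with boron at one end and the aryl ring at the other.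

Which bonds change? B5-C7 breaks and B5-C1 forms, so boron exchanges one end of the chain for the other. C4-C1 drops to a single bond, and C7-C4 rises to a double bond. What about C4 itself? It stands in the middle of the chain on both sides of the arrow, with its one hydrogen, and it is bonded to boron on neither side. The aryl ring is the one ring in either molecule, and its cyano group stays as drawn. And what is new in the product? C1 now bears boron, and it is drawn as a stereocentre of defined configuration, while C7 is now the methylene end of a vinyl group.

Counted from the reactant at its lowest located minimum: electronic energies, gas phase, geometries from B3LYP-D3(BJ)/def2-SVP throughout. +2.3 kcal/mol: by so much this step's barrier moves from B3LYP-D3(BJ)/def2-SVP, 40.1 kcal/mol, to B3LYP-D3(BJ)/def2-TZVP, 42.4 kcal/mol. That move has a median of +2.2 kcal/mol in its class (49 steps computed alike) and runs from +1.6 kcal/mol to +2.6 kcal/mol in eight of ten: this step lies inside that span. In eight of ten or more of these steps the class's median, added to the barrier at B3LYP-D3(BJ)/def2-SVP, gave the barrier at B3LYP-D3(BJ)/def2-TZVP to within 0.6 kcal/mol: on a next step of the class computed alike allow for that much. For this step the sum is 42.3 kcal/mol and the barrier at B3LYP-D3(BJ)/def2-TZVP 42.4 kcal/mol: 0.1 kcal/mol apart, within the allowance; without the median added the miss is 2.3 kcal/mol; this step is one of the 49 steps counted.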